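Which bonds have to be made and broken in `O=c1o[cH:7][cH:6][cH:1][cH:9]1.[CH:5]#[CH:8]>>O=C1O[C@H:7]2[CH:6]=[CH:1][C@@H:9]1[CH:5]=[CH:8]2`, and how high is the barrier of this step in two kinds of calculation, set among the steps of its class?

The step drawn here, read from left to right, is a Diels-Alder reaction of a 2-pyrone with an alkyne.

The bonds to be made are C9-C5 and C7-C8, both new carbon-carbon single bonds. Nothing has to be broken outright: every other change is one of bond order, on C9-C1, C1-C6, C6-C7 and C5-C8.

The pyrone is `O=c1o[cH:7][cH:6][cH:1][cH:9]1`, a six-membered ring of five carbons and one oxygen. Going round it from the ring oxygen, C7 comes next, then C6, C1 and C9, and C9 is joined to the carbonyl carbon, which closes the ring back to the oxygen. Written with alternating bonds, the ring has double bonds at C6-C7 and C9-C1, with C1-C6 single between them. Each of the carbons C7, C6, C1 and C9 bears one hydrogen, and C7 and C9 are the ends of this four-carbon stretch. The alkyne is `[CH:5]#[CH:8]`, ethyne: C5 and C8 are joined by a triple bond, and each bears one hydrogen and no other group.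

C8 is to bond to C7, and C5 to C9. C1-C6 rises to a double bond, while C9-C1 and C6-C7 each drop to a single bond. C5-C8 goes from triple to double.

The product is `O=C1O[C@H:7]2[CH:6]=[CH:1][C@@H:9]1[CH:5]=[CH:8]2`, a bicyclic molecule. Its new six-membered carbon ring runs through C7, C6, C1, C9, C5 and C8, and the ester unit of carbonyl carbon and ring oxygen bridges C7 and C9. C7 now bears the ring oxygen, one hydrogen, C6 and C8; C9 bears the carbonyl carbon, one hydrogen, C1 and C5.

The geometries come from B3LYP-D3(BJ)/def2-SVP; the barriers, electronic energies in the gas phase, count from the separated molecules.

Between M06-2X/def2-TZVP and ωB97M-V/def2-TZVP this step's barrier moves by +0.3 kcal/mol: from 23.0 kcal/mol to 23.3 kcal/mol.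

In its class, 163 steps computed alike, the same change comes to -0.5 kcal/mol in the median and to between -1.0 kcal/mol and -0.1 kcal/mol in eight of ten: this step lies over the upper end of that span.

A small median move, -0.5 kcal/mol: what counts on a next step of this class computed alike is the allowance, 0.5 kcal/mol around the barrier at M06-2X/def2-TZVP with the median added: it held in eight of ten or more of these steps.

For this step the sum is 22.5 kcal/mol and the barrier at ωB97M-V/def2-TZVP 23.3 kcal/mol: 0.8 kcal/mol apart, outside the allowance; with nothing added the two barriers lie 0.3 kcal/mol apart; this step is itself among the 163 steps counted.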